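What sits at the reacting atoms? A dimethylsilyl group stands on a methylene carbon, and that carbon stands next to a ketone whose other side carries a benzene ring with a methoxy group: `COc1cccc([C:3](=[O:7])[CH2:5][SiH:4](C)C)c1>>COc1cccc([C:3]([O:7][SiH:4](C)C)=[CH2:5])c1`.

The step drawn here, read from left to right, is a 1,3-shift of a silyl group from carbon to oxygen.

How are the reacting atoms linked in the reactant? Si4 is bonded to C5, C5 to C3, and C3 to O7 by a double bond. Besides C5, Si4 bears one hydrogen and two methyl groups. C5 bears two hydrogens, and its other two bonds go to Si4 and C3. C3 is the carbonyl carbon, and its third neighbour is a carbon of the benzene ring. The methoxy group stands meta to that position on the ring. O7 is bonded to C3 alone, with C5 and C3 lying between it and Si4.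

Which bonds change? Si4-O7 is the new bond, and Si4-C5 breaks. C5-C3 rises to a double bond, and C3-O7 drops to a single bond. The benzene ring, the methoxy group, the two methyl groups and the hydrogen on Si4 keep their places as drawn. Neither side carries a formal charge, and the two molecules are isomers.

What is new in the product? It is a silyl enol ether: C5 is now a terminal methylene carbon, and O7 now bears the dimethylsilyl group.

Counted from the reactant at its lowest located minimum: electronic energies, gas phase, geometries from B3LYP-D3(BJ)/def2-SVP throughout. Between B3LYP-D3(BJ)/def2-SVP and ωB97M-V/def2-TZVP this step's barrier moves by -3.6 kcal/mol: from 32.5 kcal/mol to 28.9 kcal/mol. That move has a median of -3.5 kcal/mol in its class (118 steps computed alike) and runs from -4.1 kcal/mol to -2.7 kcal/mol in eight of ten: this step lies inside that span. The barrier at B3LYP-D3(BJ)/def2-SVP with the class's median added came within 0.8 kcal/mol of the barrier at ωB97M-V/def2-TZVP in eight of ten or more of these steps: allow for as much on a next step of the class. For this step too the sum came within the allowance: 29.0 kcal/mol, 0.1 kcal/mol from its barrier at ωB97M-V/def2-TZVP; with nothing added the two barriers lie 3.6 kcal/mol apart; this step is itself among the 118 steps counted.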